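The question asks how high the barrier is, level by level, for the step in which `[H]/N=[CH:5]\N` hands H5 to `[H]/[N:7]=[CH:6]/[C:8](C)=[C:4]=C` and bonds to it through carbon.

Two bonds have to form, C5-C4 and N7-H5, and one has to break, C5-H5. Three others change as drawn: N7-C6 drops to a single bond, C8-C6 rises to a double bond and C4-C8 drops to a single bond. In `[H]/[N:7]=[CH:6]/[C:8](C)=[C:4]=C`, C4 is the middle carbon of two cumulated double bonds, one to C8 and one to a methylene end; C8 carries a methyl group and C6, and C6 is double-bonded to N7, which bears one hydrogen. In `[H]/N=[CH:5]\N`, C5 carries H5, an amino group and a doubly bonded nitrogen. The product `[H]/N=[C:5](\N)[C:4](=C)/[C:8](C)=[CH:6]\[NH2:7]` has C5 bonded to C4 in place of H5, C4 still double-bonded to its methylene end, and N7 as an amino nitrogen with two hydrogens, the former H5 among them.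

At the saddle point the reacting atoms form a ring of six atoms: C5, C4, C8, C6, N7 and H5. Its geometry, and those of the minima on both sides, were optimised at B3LYP-D3(BJ)/def2-SVP in the gas phase; every other level here is a single point on those geometries.

What does the barrier come to at that level? What does the dispersion term do to it? And what do M06-2X/def2-TZVP and ωB97M-V/def2-TZVP give on these structures?

For the energies from here on, the level is B3LYP-D3(BJ)/def2-SVP in the gas phase and the energies are given in electronic energy, unless something else is named; a barrier is counted from the separated molecules. The calculation arrives at a 31.3 kcal/mol barrier in electronic energy above the separated molecules at B3LYP-D3(BJ)/def2-SVP in the gas phase for this step. The single point with the dispersion term removed comes to a 38.8 kcal/mol barrier in electronic energy above the separated molecules at B3LYP/def2-SVP//B3LYP-D3(BJ)/def2-SVP in the gas phase. At B3LYP-D3(BJ)/def2-SVP, in electronic energy, the D3(BJ) dispersion term lowers the barrier, counted from the separated molecules, by 7.4 kcal/mol.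

Now for the next functional, with its own basis set: this single point comes to a 39.4 kcal/mol barrier in electronic energy above the separated molecules at M06-2X/def2-TZVP//B3LYP-D3(BJ)/def2-SVP in the gas phase. Set against B3LYP-D3(BJ)/def2-SVP, M06-2X/def2-TZVP//B3LYP-D3(BJ)/def2-SVP raises the barrier, counted from the separated molecules, by 8.1 kcal/mol, both in electronic energy in the gas phase. The remaining single point comes to a 39.7 kcal/mol barrier in electronic energy above the separated molecules at ωB97M-V/def2-TZVP//B3LYP-D3(BJ)/def2-SVP in the gas phase. Set against B3LYP-D3(BJ)/def2-SVP, ωB97M-V/def2-TZVP//B3LYP-D3(BJ)/def2-SVP raises the barrier, counted from the separated molecules, by 8.4 kcal/mol, both in electronic energy in the gas phase.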